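`[N-:7]=[N+:2]=[O:3].C[C:6](C1CCC1)=[CH2:8]`

C6 of the alkene carries a methyl group and a cyclobutyl ring, while C8 at the other end is a bare methylene. Nitrous oxide is a chain of three atoms, with N7 at one end, N2 in the middle and O3 at the other. The step as drawn is `[N-:7]=[N+:2]=[O:3].C[C:6](C1CCC1)=[CH2:8]>>C[C@@:6]1(C2CCC2)[O:3][N:2]=[N:7][CH2:8]1`. As drawn, from left to right, this step is a 1,3-dipolar cycloaddition of nitrous oxide to an alkene. Reading the drawing, O3-C6 forms and N7-C8 forms. C6-C8 drops to a single bond, and so does O3-N2. The new ring holds five atoms: C6, O3, N2, N7 and C8.

The forecaster reasoned that nitrous oxide would be a very poor partner here. It reasoned that the linear molecule would resist bending and that its frontier orbitals would offer the alkene little overlap. The forecaster thought the bending and a twist of the alkene would cost further energy. It expected the two alkyl groups on C6 to raise the alkene's occupied orbital and to ease the climb somewhat. On the balance of the reaction, the forecaster reasoned that the sigma bonds gained would pay for the pi bonds lost. It thought the weak nitrogen-oxygen single bond and the lost delocalization of the dipole would give part of that gain back. The cycloadduct was expected to end below the separated reactants.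

What follows is electronic energy at ωB97M-V/def2-TZVP on geometries from B3LYP-D3(BJ)/def2-SVP in the gas phase, with each barrier counted from the separated molecules, wherever nothing else is named. The calculation arrives at a barrier of 27.5 kcal/mol at ωB97M-V/def2-TZVP//B3LYP-D3(BJ)/def2-SVP in the gas phase, in electronic energy, above the separated molecules. The blind forecast of 28.0 kcal/mol for the barrier in electronic energy above the separated molecules at ωB97M-V/def2-TZVP//B3LYP-D3(BJ)/def2-SVP in the gas phase turned out 0.5 kcal/mol too high, which counts as a hit.

That is one figure for one saddle point, and the kind of energy can be swapped. Next in line stands a barrier of 28.3 kcal/mol at ωB97M-V/def2-TZVP//B3LYP-D3(BJ)/def2-SVP in the gas phase, in electronic energy with zero-point energy, above the separated molecules. The enthalpy of activation is the heat content of the saddle point minus that of the separated molecules, with zero-point and thermal motion counted in. For this saddle point the figure is a barrier of 27.6 kcal/mol at ωB97M-V/def2-TZVP//B3LYP-D3(BJ)/def2-SVP in the gas phase, in enthalpy, above the separated molecules. The step to free energy brings a barrier of 39.1 kcal/mol at ωB97M-V/def2-TZVP//B3LYP-D3(BJ)/def2-SVP in the gas phase, in free energy (harmonic, 1 atm), above the separated molecules. Another treatment of the low modes leads to a barrier of 39.4 kcal/mol at ωB97M-V/def2-TZVP//B3LYP-D3(BJ)/def2-SVP in the gas phase, in free energy (low modes after Grimme, 1 atm), above the separated molecules. A change of standard state yields a barrier of 37.2 kcal/mol at ωB97M-V/def2-TZVP//B3LYP-D3(BJ)/def2-SVP in the gas phase, in free energy (harmonic, 1 M), above the separated molecules. Both treatments at once yield a barrier of 37.5 kcal/mol at ωB97M-V/def2-TZVP//B3LYP-D3(BJ)/def2-SVP in the gas phase, in free energy (low modes after Grimme, 1 M), above the separated molecules.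

The structures can also stay put while the method changes. Side by side, on the geometries optimised at B3LYP-D3(BJ)/def2-SVP, the saddle point's and those of the minima on both sides, the barrier in electronic energy above the separated molecules in the gas phase comes to 21.6 kcal/mol at B3LYP-D3(BJ)/def2-SVP, 30.5 kcal/mol at M06-2X/def2-TZVP, 26.6 kcal/mol at ωB97X-D/6-311+G(d,p), 26.3 kcal/mol at ωB97X-D/def2-SVP and 27.5 kcal/mol at ωB97M-V/def2-TZVP. Set beside the geometry's own level, from B3LYP-D3(BJ)/def2-SVP to ωB97X-D/def2-SVP//B3LYP-D3(BJ)/def2-SVP the barrier, counted from the separated molecules, rises by 4.7 kcal/mol; both barriers are in electronic energy in the gas phase. For the next entry, from B3LYP-D3(BJ)/def2-SVP to ωB97X-D/6-311+G(d,p)//B3LYP-D3(BJ)/def2-SVP the barrier, counted from the separated molecules, rises by 5.0 kcal/mol; both barriers are in electronic energy in the gas phase. And for the remaining one, from B3LYP-D3(BJ)/def2-SVP to M06-2X/def2-TZVP//B3LYP-D3(BJ)/def2-SVP the barrier, counted from the separated molecules, rises by 8.9 kcal/mol; both barriers are in electronic energy in the gas phase.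

That leaves the ring itself. The step closes with a -11.1 kcal/mol reaction energy at ωB97M-V/def2-TZVP//B3LYP-D3(BJ)/def2-SVP in the gas phase, in electronic energy, between the minima at the two ends of the path. The path also shows a -5.2 kcal/mol reaction energy at B3LYP-D3(BJ)/def2-SVP in the gas phase, in electronic energy, between the minima at the two ends of the path. The ring lands at a -15.2 kcal/mol reaction energy at ωB97M-V/def2-TZVP//B3LYP-D3(BJ)/def2-SVP in the gas phase, in electronic energy, between the separate, relaxed molecules of the two sides. The blind forecast of -21.0 kcal/mol for the reaction energy in electronic energy between the separate, relaxed molecules of the two sides at ωB97M-V/def2-TZVP//B3LYP-D3(BJ)/def2-SVP in the gas phase turned out 5.8 kcal/mol too low.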